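For the step below, what is the barrier in each of two kinds of calculation on one set of geometries, where does the difference between the two stand among steps of its class, and what allowance does that give for a next step?

The reaction as drawn is `COC(=O)[c:9]1[n:7][n:4][cH:5][n:3][n:2]1.CC[C:11]#[C:6]C>>CC[C:11]1=[C:6](C)[C@@H:5]2[N:4]=[N:7][C@@:9]1(C(=O)OC)[N:2]=[N:3]2`. As drawn, from left to right, this step is a Diels-Alder reaction of an azine with an alkyne.

On the azine, C9 carries a methyl ester group and C5 carries a hydrogen. These two ring carbons are the reacting carbons of the six-membered ring, and two nitrogens link them on each side: N7 and N4 on one side, N2 and N3 on the other. On the alkyne, C11 carries an ethyl group and C6 carries a methyl group. Each partner has two different ends, and the drawing pairs them: the ester-bearing C9 with the ethyl-bearing C11, and the hydrogen-bearing C5 with the methyl-bearing C6.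

Two bonds form, C9-C11 and C5-C6. C11-C6 drops from a triple to a double bond. In the azine ring, C9-N2, C9-N7, N3-C5 and N4-C5 each drop to a single bond, while N2-N3 and N7-N4 each rise to a double bond.

The product is a bicyclic cage with C9 and C5 as its bridgeheads, joined by three bridges of two atoms each: C11-C6, N2-N3 and N7-N4. C9 now bears the ester group, C11, N2 and N7; C5 bears its hydrogen, C6, N3 and N4.

Electronic energies in the gas phase, barriers from the separated molecules; both levels on geometries from B3LYP-D3(BJ)/def2-SVP. From B3LYP/def2-SVP to B3LYP-D3(BJ)/def2-SVP this step's barrier goes from 20.8 kcal/mol to 9.7 kcal/mol: by -11.1 kcal/mol. The moves of 182 steps computed alike in its class have the median -9.1 kcal/mol; eight of ten moves range from -10.9 kcal/mol to -7.2 kcal/mol: this step lies under the lower end of that span. The class's median added to the barrier at B3LYP/def2-SVP estimates the barrier at B3LYP-D3(BJ)/def2-SVP for a next step computed alike, 1.9 kcal/mol being the allowance: no fewer than eight of ten counted steps lay within the allowance. The bare distance between this step's two barriers is 11.1 kcal/mol; the sum with the median, 11.7 kcal/mol, is 2.0 kcal/mol off, outside the allowance. This step belongs to the 182 steps counted.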